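`Fc1ccc([N:1]=[N+:8]=[N-:7])cc1.CCO[C:5](C)=[CH2:3]`

When I change the group on N1 of the azide, what else changes along with the barrier?

Put sharply: among the reaction energy, the lengths of the new bonds and the charge on N1, which one goes with the barrier across all five members? Let us take this slowly, and begin with one member drawn out in full, the 4-fluorophenyl one: `Fc1ccc([N:1]=[N+:8]=[N-:7])cc1.CCO[C:5](C)=[CH2:3]>>CCO[C@:5]1(C)[N:1](c2ccc(F)cc2)[N:8]=[N:7][CH2:3]1`.

Read the labels with care. The three nitrogens of the chain are N1, N8 and N7, and N1 carries the group that varies. The partner is `[CH2:3]=[C:5](C)OCC`, and all five members share it. Its double bond joins C5, which bears the ethoxy and methyl groups, to the methylene end C3. Two bonds form: N1-C5 and N7-C3. At the transition state the reacting atoms form a ring of five atoms. In the product `CCO[C@@:5]1(C)[CH2:3][N:7]=[N:8][N:1]1c1ccc(F)cc1`, the atoms N1, N8, N7, C3 and C5 stand in one ring. C5-C3 drops to a single bond, and N1-N8 drops to a single bond as well.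

What differs from member to member? The group on N1, and nothing else, and that group is bonded directly to a reacting atom. Three members put a benzene ring there. In the 4-fluorophenyl member and the 4-chlorophenyl member, `[N-:7]=[N+:8]=[N:1]c1ccc(Cl)cc1`, the halogen stands opposite the ring carbon bonded to N1. In the 3-fluorophenyl member, `[N-:7]=[N+:8]=[N:1]c1cccc(F)c1`, the fluorine stands two ring bonds from that carbon. The other two members put a saturated carbon on N1: the isopropyl member, `CC(C)N=[N+]=[N-]`, and the methoxymethyl member, `COCN=[N+]=[N-]`, whose carbon also bears an oxygen. Keep these two groups in mind as we go on.

How high is the climb in each case? A word on the energies comes first: unless something else is named, barriers are counted from the separated molecules and given in electronic energy, in the gas phase, at ωB97M-V/def2-TZVP//B3LYP-D3(BJ)/def2-SVP. Start with the two members that carry a halogen opposite the carbon on N1: the barrier in electronic energy above the separated molecules at ωB97M-V/def2-TZVP//B3LYP-D3(BJ)/def2-SVP in the gas phase for the 4-fluorophenyl member, 20.7 kcal/mol, and that for the 4-chlorophenyl member, 20.3 kcal/mol, are about the same. Turn then to the pair with a saturated carbon on N1: the barrier in electronic energy above the separated molecules at ωB97M-V/def2-TZVP//B3LYP-D3(BJ)/def2-SVP in the gas phase for the isopropyl member, 21.4 kcal/mol, and that for the methoxymethyl member, 22.4 kcal/mol, are about the same. That leaves one member still to place: the lowest barrier in electronic energy above the separated molecules at ωB97M-V/def2-TZVP//B3LYP-D3(BJ)/def2-SVP in the gas phase in the series is 18.8 kcal/mol, for the 3-fluorophenyl member. Across the five, the calculation spans a range of 3.6 kcal/mol between the lowest and the highest value of the barrier in electronic energy above the separated molecules at ωB97M-V/def2-TZVP//B3LYP-D3(BJ)/def2-SVP in the gas phase in the series.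

With the barriers in place, we can take the other quantities one at a time. Now the reaction energies.

In rising order of the reaction energy in electronic energy between the separate, relaxed molecules of the two sides at ωB97M-V/def2-TZVP//B3LYP-D3(BJ)/def2-SVP in the gas phase: the methoxymethyl member, -32.2 kcal/mol; the 3-fluorophenyl member, -30.8 kcal/mol, and the 4-chlorophenyl member, -30.7 kcal/mol, and the 4-fluorophenyl member, -30.6 kcal/mol, about the same; the isopropyl member, -29.2 kcal/mol.

Does the reaction energy go along with the barrier here?

Among the five members, in three of the five pairs that differ in both, the lower barrier in electronic energy above the separated molecules at ωB97M-V/def2-TZVP//B3LYP-D3(BJ)/def2-SVP in the gas phase goes with the higher reaction energy between the separate, relaxed molecules of the two sides, in the other two with the lower: the two do not go one way together; in two further pairs the barrier differs though the reaction energy does not.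

The two new bonds come next, and a charge after them. By bond order is meant the Wiberg bond order in the IAO basis, by charge the IAO charge, at B3LYP-D3(BJ)/def2-SVP.

Where on the path does the saddle point stand? The transition state is early in all five members. What length does each new bond have there? For the bond to C5, in rising order of the length of N1-C5 at the transition state: the isopropyl member, 2.25 Å; the methoxymethyl member, 2.30 Å, and the 4-fluorophenyl member, 2.31 Å, and the 3-fluorophenyl member, 2.32 Å, and the 4-chlorophenyl member, 2.32 Å, about the same. For the bond to C3, in rising order of the length of N7-C3 at the transition state: the methoxymethyl member, 2.01 Å, and the 3-fluorophenyl member, 2.03 Å, and the 4-chlorophenyl member, 2.03 Å, and the 4-fluorophenyl member, 2.03 Å, about the same; the isopropyl member, 2.07 Å. Which of the two has come further within one member? Take one example from each of our two groups. Among the benzene rings, N7-C3 is further along than N1-C5 at the transition state of the 3-fluorophenyl member. Among the saturated carbons, N7-C3 is further along than N1-C5 at the transition state of the isopropyl member.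

That leaves the charge on the atom that carries the varied group and receives one of the new bonds. In the three members with a benzene ring on N1, the optimised structures show N1 with a charge of -0.24 e at the transition state of the 4-fluorophenyl member, N1 with a charge of -0.24 e at the transition state of the 4-chlorophenyl member and N1 with a charge of -0.24 e at the transition state of the 3-fluorophenyl member. In the two members with a saturated carbon there, they show N1 with a charge of -0.27 e at the transition state of the isopropyl member and N1 with a charge of -0.29 e at the transition state of the methoxymethyl member.

Does the charge on N1 at the transition state go along with the barrier here?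

Among the five members, in every pair that differs in both, the lower barrier in electronic energy above the separated molecules at ωB97M-V/def2-TZVP//B3LYP-D3(BJ)/def2-SVP in the gas phase goes with the less negative charge on N1 at the transition state; in two further pairs the barrier differs though that charge does not.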